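A: Start with the drawing. `O=[S@:2]1[CH2:1][C:6](c2ccco2)=[CH:5][CH2:8][O:9]1` is a six-membered ring made of S2, C1, C6, C5, C8 and O9. S2 is a stereocentre and carries one further oxygen outside the ring. C1 is a methylene joining S2 to C6, and C8 is a methylene joining C5 to O9. A furyl group sits on C6, and C5 carries one hydrogen. C6 and C5 share the one ring double bond.

B: Which bonds does the ring lose?

A: C1-S2 and C8-O9 break. The whole change as drawn is `O=[S@:2]1[CH2:1][C:6](c2ccco2)=[CH:5][CH2:8][O:9]1>>O=[S:2]=[O:9].c1coc([C:6](=[CH2:1])[CH:5]=[CH2:8])c1`. Two molecules leave the ring behind: sulfur dioxide, `O=S=O`, and the diene `[CH2:8]=[CH:5][C:6](=[CH2:1])c1ccco1`. On the carbon side, C1-C6 and C5-C8 each rise to a double bond, and C6-C5 drops to a single bond; on the sulfur side, S2-O9 rises to a double bond.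

B: Both paths break those same two bonds. Where is the fork?

A: It lies in the shape of the transition state, endo or exo. The endo path is drawn from `O=[S@:2]1[CH2:1][C:6](c2ccco2)=[CH:5][CH2:8][O:9]1` and the exo path from `O=[S@@:2]1[CH2:1][C:6](c2ccco2)=[CH:5][CH2:8][O:9]1`. The two drawings are mirror images, but either enantiomer can take either path, and the product side is the same for both. On each path the reacting atoms form a ring of six atoms at the transition state.

B: What would one expect from the structures alone?

A: The forecaster reasoned that the furyl group on C6 would lower both barriers in the same way, so it should not separate the two paths much. The forecaster pictured the outer oxygen on S2 lying over the C6-C5 fragment on the endo path, where it could overlap mildly with the developing diene orbitals.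

B: And on the exo path?

A: The forecaster thought that this overlap would be lost there, with that oxygen turned outward and the sulfur lone pair facing the carbon framework in a somewhat more repulsive way. It reasoned that the overlap would be weak, and that the two structures would share their bond-breaking pattern and their substituent. The forecaster expected that the endo path would have the lower barrier, and that the gap would stay within what so weak an overlap could give.

B: Now the barriers.

A: The level is ωB97M-V/def2-TZVP//B3LYP-D3(BJ)/def2-SVP in the gas phase and the energies are given in electronic energy, unless something else is named; a barrier is counted from the reactant at its lowest located minimum. The blind forecast that the endo path would have the lower barrier holds: the barrier in electronic energy above the reactant at its lowest located minimum at ωB97M-V/def2-TZVP//B3LYP-D3(BJ)/def2-SVP in the gas phase on the endo path, 24.2 kcal/mol, is lower than that on the exo path, 25.5 kcal/mol.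

B: And the size of the gap?

A: The blind forecast of 1.5 kcal/mol for the gap by which the endo path would lie below the other, both barriers taken in electronic energy above the reactant at its lowest located minimum at ωB97M-V/def2-TZVP//B3LYP-D3(BJ)/def2-SVP in the gas phase, came out 0.2 kcal/mol too large, which counts as a hit. In the calculation, the barrier in electronic energy above the reactant at its lowest located minimum at ωB97M-V/def2-TZVP//B3LYP-D3(BJ)/def2-SVP in the gas phase of the endo path lies 1.3 kcal/mol below that of the exo path. The endo path is favoured over the exo path, of the paths computed.

B: Then let us look at the two saddle points. What do the breaking bonds look like there?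

A: One saddle point shows C1-S2 at 2.17 Å and C8-O9 at 2.00 Å at the endo transition state, and the other shows C1-S2 at 2.22 Å and C8-O9 at 2.01 Å at the exo transition state.

B: Where do the two structures part?

A: At the sulfur end of the ring, C1-S2 at the endo transition state, 2.17 Å, is shorter than that bond at the exo transition state, 2.22 Å.

B: How far along the path does each one stand?

A: By bond order is meant the Wiberg bond order in the IAO basis, by charge the IAO charge, at B3LYP-D3(BJ)/def2-SVP. As for position, the transition state is central in both paths.

B: What of the other breaking bond and the atoms that carry it?

A: The two paths are about the same in the C8-O9 distance, the charge on C1, the charge on C8, the charge on O9 and the charge on S2, all at the transition state.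

B: Both paths end at the same two molecules. What does the calculation give for that end of the profile?

A: The reaction energy in electronic energy between the separate, relaxed molecules of the two sides at ωB97M-V/def2-TZVP//B3LYP-D3(BJ)/def2-SVP in the gas phase on the exo path, 12.0 kcal/mol, and that on the endo path, 12.1 kcal/mol, are about the same. The small gap between them can only come from the conformers computed.

B: One last question: what do the barriers look like on the geometry's own footing?

A: The barrier in electronic energy above the reactant at its lowest located minimum at B3LYP-D3(BJ)/def2-SVP in the gas phase on the exo path, 20.8 kcal/mol, and that on the endo path, 20.3 kcal/mol, are about the same.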